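Notes to self on a sulfide and an alkyl chloride. In `C[S:2]CC(C)=O`, S2 carries a methyl group on one side and a methylene group on the other, and that methylene is bonded to the ketone carbonyl. In `C[CH2:5][Cl:7]`, C5 is a primary carbon with two hydrogens, one methyl group and Cl7 on it. The reaction as drawn is `CC(=O)C[S:2]C.C[CH2:5][Cl:7]>>CC(=O)C[S@+:2](C)[CH2:5]C.[Cl-:7]`. The left side has two neutral molecules. The right side has a cation centred on sulfur and a free chloride anion. S2-C5 forms and C5-Cl7 breaks in the same step, and S2 carries three carbon groups on the product side. As drawn, from left to right, this step is a bimolecular alkylation of a sulfide by an alkyl halide to a sulfonium salt.

From the structures alone, the forecaster reasoned that the ketone carbonyl would draw electron density from S2 and make it a weaker nucleophile. The forecaster judged chloride to be a moderate leaving group. It reasoned that these two features should push the barrier up. For the far end of the step, the forecaster thought that making two ions from neutral molecules would be costly. It expected the surrounding medium to recover much of that cost but not all of it. The forecaster concluded that the ions would stay above the neutral reactants and that the step would be uphill.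

I want two answers from the energies: how high the saddle point is and where the step ends up. First the convention: unless something else is named, an energy here is an electronic energy at ωB97M-V/def2-TZVP on geometries from B3LYP-D3(BJ)/ma-def2-SVP (with p functions on hydrogen) in a conductor-like polarizable continuum model of acetonitrile, and a barrier is counted from the separated molecules; the geometries were optimised in that medium too. How high is the saddle point? The calculation gives a barrier in electronic energy above the separated molecules at ωB97M-V/def2-TZVP//B3LYP-D3(BJ)/ma-def2-SVP (with p functions on hydrogen) in a conductor-like polarizable continuum model of acetonitrile that comes to 24.2 kcal/mol. As to that height, the blind forecast of 25.0 kcal/mol for the barrier in electronic energy above the separated molecules at ωB97M-V/def2-TZVP//B3LYP-D3(BJ)/ma-def2-SVP (with p functions on hydrogen) in a conductor-like polarizable continuum model of acetonitrile was 0.8 kcal/mol too high, which counts as a hit.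

Now take the same saddle point through the kinds of energy, one at a time. Zero-point energy comes next, and the step then shows a barrier in electronic energy with zero-point energy above the separated molecules at ωB97M-V/def2-TZVP//B3LYP-D3(BJ)/ma-def2-SVP (with p functions on hydrogen) in a conductor-like polarizable continuum model of acetonitrile that comes to 23.9 kcal/mol. Enthalpy gives a barrier in enthalpy above the separated molecules at ωB97M-V/def2-TZVP//B3LYP-D3(BJ)/ma-def2-SVP (with p functions on hydrogen) in a conductor-like polarizable continuum model of acetonitrile that comes to 24.4 kcal/mol. The next rung is free energy, and the harmonic treatment gives a barrier in free energy (harmonic, 1 atm) above the separated molecules at ωB97M-V/def2-TZVP//B3LYP-D3(BJ)/ma-def2-SVP (with p functions on hydrogen) in a conductor-like polarizable continuum model of acetonitrile that comes to 33.7 kcal/mol. Going from electronic energy to free energy (harmonic, 1 atm) at B3LYP-D3(BJ)/ma-def2-SVP (with p functions on hydrogen) in a conductor-like polarizable continuum model of acetonitrile raises the barrier, counted from the separated molecules, by 9.5 kcal/mol. Treating the low modes after Grimme, the step has a barrier in free energy (low modes after Grimme, 1 atm) above the separated molecules at ωB97M-V/def2-TZVP//B3LYP-D3(BJ)/ma-def2-SVP (with p functions on hydrogen) in a conductor-like polarizable continuum model of acetonitrile that comes to 35.3 kcal/mol. Going from electronic energy to free energy (low modes after Grimme, 1 atm) at B3LYP-D3(BJ)/ma-def2-SVP (with p functions on hydrogen) in a conductor-like polarizable continuum model of acetonitrile raises the barrier, counted from the separated molecules, by 11.1 kcal/mol.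

The standard state of a free energy for dissolved species is the reference pressure or concentration assigned to each species, the point from which its free energy is counted. With the molar reference, the harmonic treatment gives a barrier in free energy (harmonic, 1 M) above the separated molecules at ωB97M-V/def2-TZVP//B3LYP-D3(BJ)/ma-def2-SVP (with p functions on hydrogen) in a conductor-like polarizable continuum model of acetonitrile that comes to 31.8 kcal/mol. The Grimme treatment on that same reference gives a barrier in free energy (low modes after Grimme, 1 M) above the separated molecules at ωB97M-V/def2-TZVP//B3LYP-D3(BJ)/ma-def2-SVP (with p functions on hydrogen) in a conductor-like polarizable continuum model of acetonitrile that comes to 33.4 kcal/mol.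

Now the far end of the step. The path has a reaction energy in electronic energy between the minima at the two ends of the path at B3LYP-D3(BJ)/ma-def2-SVP (with p functions on hydrogen) in a conductor-like polarizable continuum model of acetonitrile that comes to -5.2 kcal/mol. The same path also has a reaction energy in electronic energy between the minima at the two ends of the path at ωB97M-V/def2-TZVP//B3LYP-D3(BJ)/ma-def2-SVP (with p functions on hydrogen) in a conductor-like polarizable continuum model of acetonitrile that comes to -1.5 kcal/mol. The step shows a reaction energy in electronic energy between the separate, relaxed molecules of the two sides at ωB97M-V/def2-TZVP//B3LYP-D3(BJ)/ma-def2-SVP (with p functions on hydrogen) in a conductor-like polarizable continuum model of acetonitrile that comes to 1.3 kcal/mol. The blind forecast of 12.0 kcal/mol for the reaction energy in electronic energy between the separate, relaxed molecules of the two sides at ωB97M-V/def2-TZVP//B3LYP-D3(BJ)/ma-def2-SVP (with p functions on hydrogen) in a conductor-like polarizable continuum model of acetonitrile was 10.7 kcal/mol too high.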